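How high is the barrier of the step `O=Cc1cccc([C:6]#[N+:9][S-:8])c1.CO[CH:7]=[CH2:4]>>CO[C@H:7]1[C:6](c2cccc(C=O)c2)=[N:9][S:8][CH2:4]1`, and what becomes of that number at other levels of theory?

C6 carries a meta-formylphenyl ring. Its triple bond runs to N9, which bears a positive charge, and S8 beside N9 bears a negative charge. In the other molecule, C7 carries a methoxy group and C4 is a methylene end. The step drawn here, read from left to right, is a 1,3-dipolar cycloaddition of a nitrile sulfide to an alkene. The new bonds C6-C7 and S8-C4 form, C7-C4 drops to a single bond, and C6-N9 drops to a double bond. The product `CO[C@@H]1CSN=C1c1cccc(C=O)c1` holds a five-membered ring.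

The forecaster reasoned that the dipole would be fragile and high in energy, with little stabilization to lose. It reasoned that the methoxy group should favour early contact with the alkene, and that the formyl group should sharpen the electrophilicity of C6. The forecaster judged that this orientation would mismatch the polarity, since C4 would bond to the anionic sulfur. That mismatch should make the transition state somewhat later and higher. The forecaster concluded that the reactivity of the dipole would keep this cost in check.

The reaction should run downhill, since two sigma bonds would replace two pi bonds and the charge-separated dipole would be consumed. The forecaster thought that the product's carbon-sulfur and nitrogen-sulfur bonds would temper the energy released. It reasoned that the poorly stabilized dipole would more than compensate.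

Energies are given in electronic energy at ωB97M-V/def2-TZVP//B3LYP-D3(BJ)/def2-SVP in the gas phase, unless something else is named, and a barrier is counted from the separated molecules. For this step the calculation arrives at a barrier in electronic energy above the separated molecules at ωB97M-V/def2-TZVP//B3LYP-D3(BJ)/def2-SVP in the gas phase that comes to 12.5 kcal/mol. The blind forecast of 14.0 kcal/mol for the barrier in electronic energy above the separated molecules at ωB97M-V/def2-TZVP//B3LYP-D3(BJ)/def2-SVP in the gas phase was 1.5 kcal/mol too high, which counts as a hit.

Other levels can be applied to the same structures. With the saddle point and the minima on both sides kept as optimised at B3LYP-D3(BJ)/def2-SVP, the barrier in electronic energy above the separated molecules in the gas phase comes to 7.4 kcal/mol at B3LYP-D3(BJ)/def2-SVP, 16.3 kcal/mol at B3LYP/6-31G(d), 12.4 kcal/mol at M06-2X/6-311+G(d,p) and 12.5 kcal/mol at ωB97M-V/def2-TZVP. In electronic energy in the gas phase, the change from B3LYP-D3(BJ)/def2-SVP to B3LYP/6-31G(d)//B3LYP-D3(BJ)/def2-SVP raises the barrier, counted from the separated molecules, by 8.9 kcal/mol. For the second comparison, in electronic energy in the gas phase, the change from B3LYP-D3(BJ)/def2-SVP to M06-2X/6-311+G(d,p)//B3LYP-D3(BJ)/def2-SVP raises the barrier, counted from the separated molecules, by 5.0 kcal/mol.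

Last comes the product side. The path ends with a reaction energy of -42.6 kcal/mol in electronic energy between the minima at the two ends of the path at ωB97M-V/def2-TZVP//B3LYP-D3(BJ)/def2-SVP in the gas phase. The geometry's own level has a reaction energy of -32.4 kcal/mol in electronic energy between the minima at the two ends of the path at B3LYP-D3(BJ)/def2-SVP in the gas phase. The two sides show a reaction energy of -49.0 kcal/mol in electronic energy between the separate, relaxed molecules of the two sides at ωB97M-V/def2-TZVP//B3LYP-D3(BJ)/def2-SVP in the gas phase. The blind forecast of -43.0 kcal/mol for the reaction energy in electronic energy between the separate, relaxed molecules of the two sides at ωB97M-V/def2-TZVP//B3LYP-D3(BJ)/def2-SVP in the gas phase was 6.0 kcal/mol too high.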